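What stands on the reacting atoms? In `C[C:1](C#N)=[N+:6]=[N-:7]` the carbon C1 bears a methyl group and a cyano group and is tied to N6, which carries the terminal N7. In `[CH:9]#[C:3]Cl` the carbon C3 bears chlorine and C9 bears hydrogen. C1-C9 forms and N7-C3 forms, so a ring closes, and the product is `C[C@]1(C#N)C=C(Cl)N=N1`.

How high would one place the climb from the structures alone? The forecaster reasoned that additions of this kind are easy ones. It reasoned that the cyano group on C1 weakens the leading orbital interaction with the triple bond. The chlorine on C3 was thought to help N7 bond there. On balance the forecaster expected a climb a little above that of the unsubstituted pair. For the reaction energy the forecaster expected a strong release from trading pi bonds for two sigma bonds, and it thought that the lost conjugation of the cyano group would temper it.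

Which convention applies to the energies? Here unless something else is named, an energy here is an electronic energy at ωB97M-V/def2-TZVP on geometries from B3LYP-D3(BJ)/def2-SVP in the gas phase, and a barrier is counted from the separated molecules. The saddle point, where the reacting atoms form a ring of five atoms, comes with a 17.2 kcal/mol barrier in electronic energy above the separated molecules at ωB97M-V/def2-TZVP//B3LYP-D3(BJ)/def2-SVP in the gas phase. On the height of the climb, the blind forecast of 13.0 kcal/mol for the barrier in electronic energy above the separated molecules at ωB97M-V/def2-TZVP//B3LYP-D3(BJ)/def2-SVP in the gas phase lies 4.2 kcal/mol under the calculated value. The blind forecast of -45.0 kcal/mol for the reaction energy in electronic energy between the separate, relaxed molecules of the two sides at ωB97M-V/def2-TZVP//B3LYP-D3(BJ)/def2-SVP in the gas phase lies 11.7 kcal/mol over the calculated value.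

What do the other kinds of energy do to this number? For the zero-point term, going from electronic energy to electronic energy with zero-point energy at B3LYP-D3(BJ)/def2-SVP in the gas phase moves the barrier, counted from the separated molecules, by 0.6 kcal/mol, which counts as about the same. For the thermal term, going from electronic energy to enthalpy at B3LYP-D3(BJ)/def2-SVP in the gas phase moves the barrier, counted from the separated molecules, by 0.1 kcal/mol, which counts as about the same.

What comes next in the row of kinds? The free energy of activation is the free energy of the saddle point minus the free energy of the chosen starting point. The calculation yields a 28.9 kcal/mol barrier in free energy (harmonic, 1 atm) above the separated molecules at ωB97M-V/def2-TZVP//B3LYP-D3(BJ)/def2-SVP in the gas phase. With the other treatment of low modes one finds a 29.1 kcal/mol barrier in free energy (low modes after Grimme, 1 atm) above the separated molecules at ωB97M-V/def2-TZVP//B3LYP-D3(BJ)/def2-SVP in the gas phase. Changing the standard state leaves a 27.1 kcal/mol barrier in free energy (harmonic, 1 M) above the separated molecules at ωB97M-V/def2-TZVP//B3LYP-D3(BJ)/def2-SVP in the gas phase.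

From where else can the count start? The two partners form a complex, and from it the same saddle point means a 20.8 kcal/mol barrier in electronic energy above the complex of the two partners at ωB97M-V/def2-TZVP//B3LYP-D3(BJ)/def2-SVP in the gas phase.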